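How far along its path does the saddle point of this step lie, and where does that place the step among the others of its class?

In the reaction as drawn, `O=C[C:3]#[N+:8][S-:4].CC(C)(C)C(=O)[CH:2]=[CH2:5]>>CC(C)(C)C(=O)[C@@H:2]1[S:4][N:8]=[C:3](C=O)[CH2:5]1`, a formyl group sits on C3 and a ketone carbonyl sits on C2, and the carbon of that carbonyl also bears a tert-butyl group. As drawn, from left to right, this step is a 1,3-dipolar cycloaddition of a nitrile sulfide to an alkene.

The nitrile sulfide is `O=C[C:3]#[N+:8][S-:4]`. Its three reacting atoms form the chain C3, N8, S4, with a triple bond between C3 and N8, a formal positive charge on N8 and a formal negative charge on S4. The formyl group is the one substituent of this chain: N8 and S4 carry none, and the carbon of the formyl group is bonded directly to C3.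

The alkene is `CC(C)(C)C(=O)[CH:2]=[CH2:5]`, a vinyl ketone. C2 and C5 are joined by the double bond. C2 bears one hydrogen and the ketone carbonyl, whereas C5 is a methylene end with two hydrogens and no further group. The two alkene carbons therefore differ as drawn: one is substituted and the other is not.

The drawn pairing of the ends is this: the carbon end of the nitrile sulfide meets the methylene end of the alkene, and the sulfur end meets the carbon that bears the ketone. C3-C5 forms as a new bond, and S4-C2 forms as a new bond. C5-C2 drops to a single bond. C3-N8, drawn triple in the nitrile sulfide, is drawn double in the product. The link between sulfur and nitrogen stays in place, and no bond is drawn as broken.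

The product is `CC(C)(C)C(=O)[C@@H:2]1[S:4][N:8]=[C:3](C=O)[CH2:5]1`, which has a five-membered ring of three carbons, one nitrogen and one sulfur, and it carries no formal charges. Going round that ring, the atoms run C2, S4, N8, C3, C5. The formyl group stays on C3, now a ring carbon double-bonded to N8. The ketone stays on C2, now a stereocentre that also holds one hydrogen. C5 is a ring methylene between these two substituted carbons.

How far a bond has come means the share that it has made of its change in Wiberg bond order between the path's two ends; energies are electronic, at B3LYP-D3(BJ)/def2-SVP, in the gas phase, counted from the complex of the two partners.

6.6 kcal/mol is the barrier, -40.7 kcal/mol the reaction energy.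

At the saddle point C3-C5 measures 2.26 Å (bond order 0.23) and S4-C2 measures 3.04 Å (bond order 0.13).

19%: so far, on the mean, the two forming bonds have come at the saddle point; over 410 steps of the class, computed alike, the median is 27%, and the middle eight tenths run from 22% to 32%: this step lies under the lower end of that span.

Up to a reaction energy of -33.6 kcal/mol, their median, these steps make up the more downhill half, with saddle points at a median of 26%; the other half at 29%: in this class the bonds have come less far at the saddle points of the more downhill steps; this step is of the more downhill half.

Three classes computed alike, in the order of their median reaction energies, each with that median and with the median of how far the bonds have come at its saddle points: this step's own class, 410 steps: -33.6 kcal/mol, 27%; 90 steps of the kind a Wolff rearrangement: -23.2 kcal/mol, 40%; 152 steps of the kind a [1,5]-sigmatropic shift of a silyl group around a cyclopentadiene ring: +1.4 kcal/mol, 51%. For steps of this kind the more reliable ωB97M-V/def2-TZVP puts the reaction energy about 10 kcal/mol lower than B3LYP-D3(BJ)/def2-SVP does, which would make it about -51 kcal/mol for this step. At ωB97M-V/def2-TZVP the median reaction energy for this step's class would be about -44 kcal/mol in place of -33.6 kcal/mol. At ωB97M-V/def2-TZVP the median reaction energy for the Wolff rearrangement would be about -33 kcal/mol in place of -23.2 kcal/mol.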